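Begin with the ring of atoms in which the bonds change, and read it off the drawing: `[CH2:8]=[S+:3][O-:1].C[C:6](C)=[CH:5]C(F)F>>C[C:6]1(C)[O:1][S:3][CH2:8][C@@H:5]1C(F)F`. The step drawn here, read from left to right, is a 1,3-dipolar cycloaddition of a sulfine (a thiocarbonyl oxide) to an alkene. What do you have on the left? The first molecule, `[CH2:8]=[S+:3][O-:1]`, is the sulfine: a methylene carbon, C8, is double-bonded to S3, which carries a formal positive charge, and O1 on that sulfur carries a formal negative charge. The second molecule, `C[C:6](C)=[CH:5]C(F)F`, is the alkene, with a double bond between C5 and C6. What sits at those two carbons? C6 bears two methyl groups; C5 bears one hydrogen and the difluoromethyl group. And on the right? You find one molecule, `C[C:6]1(C)[O:1][S:3][CH2:8][C@@H:5]1C(F)F`, a ring of five atoms that holds O1, S3, C8, C5 and C6 in that order. Which bonds are new? C8-C5 forms, joining the methylene end of the sulfine to the alkene carbon with the difluoromethyl group. O1-C6 forms as well, joining the oxygen to the alkene carbon with the two methyl groups. What has gone from the left side? C8-S3 drops to a single bond, C5-C6 drops to a single bond, and the product is drawn with formal charges on neither S3 nor O1. C5 is a stereocentre in the product, drawn with one defined configuration. The class is one in which two molecules become one; energies, geometries and harmonic frequencies alike come from B3LYP-D3(BJ)/def2-SVP, gas phase; the two reaction energies told here are taken between the separate, relaxed molecules of the two sides, as the product side's energy less the reactant side's. This step's reaction energy is -48.8 kcal/mol in electronic energy and -43.7 kcal/mol with zero-point energy: a correction of +5.1 kcal/mol. The correction is a change in zero-point energy, the energy that every vibration keeps even at absolute zero: where two molecules join, part of their translation and rotation turns into new vibrations, which add to the product side's zero-point energy. Whatever the class, over 22,029 computed steps in which two molecules become one, the largest with 28 non-hydrogen atoms, the median correction is +4.5 kcal/mol, four in five from +3.4 kcal/mol to +5.6 kcal/mol; so a step of no known class is estimated by its electronic reaction energy plus 4.5 kcal/mol, with 1.1 kcal/mol as the margin. That count is mostly of cycloadditions, though, and a whole class of any kind can lie outside its margin. +4.7 kcal/mol is the median correction of 512 counted steps of this one class; four in five of them lie from +4.3 kcal/mol to +5.1 kcal/mol; this step's own correction lies at the upper end of that range. On a further step of the class the estimate of the reaction energy with zero-point energy is its electronic reaction energy plus 4.7 kcal/mol, give or take 0.4 kcal/mol (how far that range reaches from its median); it is the correction's spread that the margin measures: how accurate the reaction energy is at this level is another matter. This step by the coarser rule: -44.3 kcal/mol, against -43.7 kcal/mol from the calculation, a gap of 0.6 kcal/mol, inside that rule's margin of 1.1 kcal/mol. With the class's median instead, -48.8 kcal/mol plus 4.7 kcal/mol makes -44.1 kcal/mol, 0.4 kcal/mol away from the computed -43.7 kcal/mol, inside the class's margin of 0.4 kcal/mol; the nearer estimate is the class's. A basis as small as def2-SVP describes oxidised sulfur poorly. B3LYP-D3(BJ)/def2-SVP puts this step's electronic reaction energy too low: on the same geometries ωB97M-V/def2-TZVP gives -39.1 kcal/mol.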